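`O=c1o[cH:4][cH:6][cH:5][cH:7]1.c1cc([CH:2]=[CH2:1])cs1`

The question is how far the barrier of the step below differs from one level of theory to another at one and the same saddle point.

The first molecule holds a six-membered ring with one oxygen atom and a carbonyl group. C4 carries the ring oxygen, C7 is bonded to the carbonyl carbon, and C5 and C6 carry only hydrogen between them. In the second molecule, C2 carries a thiophene ring at that ring's third position, and C1 is a methylene end. The whole step reads `O=c1o[cH:4][cH:6][cH:5][cH:7]1.c1cc([CH:2]=[CH2:1])cs1>>O=C1O[C@@H:4]2[CH:6]=[CH:5][C@H:7]1[CH2:1][C@@H:2]2c1ccsc1`. As drawn, from left to right, this step is a Diels-Alder reaction of a 2-pyrone with an alkene. C7-C1 forms and C4-C2 forms. C1-C2 drops to a single bond, C7-C5 drops to a single bond, C6-C4 drops to a single bond, and C5-C6 rises to a double bond. In the product, C4, C6, C5, C7, C1 and C2 make up a six-membered carbon ring, the ester group spans C7 and C4, and the thiophene ring stays on C2.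

The saddle point and the minima on both sides were optimised at B3LYP-D3(BJ)/def2-SVP in the gas phase, and that is the geometry's own level. Every other level in this answer is a single point on those geometries. Three questions stay open. What does a change of basis set do to the barrier? What does a change of functional do to it? And what value does the barrier take at each level? Throughout this answer, energies are given in electronic energy at B3LYP-D3(BJ)/def2-SVP in the gas phase, unless something else is named, and a barrier is counted from the separated molecules.

The shifts come ahead of the barriers. The basis set is the first thing to change. In electronic energy in the gas phase, the change from B3LYP-D3(BJ)/def2-SVP to B3LYP-D3(BJ)/6-31G(d)//B3LYP-D3(BJ)/def2-SVP moves the barrier, counted from the separated molecules, by 0.2 kcal/mol, which counts as about the same. The next change swaps the functional and keeps the basis set. In electronic energy in the gas phase, the change from B3LYP-D3(BJ)/def2-SVP to PBE0-D3(BJ)/def2-SVP//B3LYP-D3(BJ)/def2-SVP lowers the barrier, counted from the separated molecules, by 3.1 kcal/mol. With that functional the basis set changes as well. In electronic energy in the gas phase, the change from B3LYP-D3(BJ)/def2-SVP to PBE0-D3(BJ)/def2-TZVP//B3LYP-D3(BJ)/def2-SVP moves the barrier, counted from the separated molecules, by 0.1 kcal/mol, which counts as about the same. A third functional on that same basis set completes the series. In electronic energy in the gas phase, the change from B3LYP-D3(BJ)/def2-SVP to ωB97X-D/def2-TZVP//B3LYP-D3(BJ)/def2-SVP raises the barrier, counted from the separated molecules, by 7.0 kcal/mol.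

Now the barriers themselves, in the same order of levels, headed by the geometry's own level. Set beside one another, the barrier in electronic energy above the separated molecules in the gas phase, always with the saddle point and the minima on both sides as optimised at B3LYP-D3(BJ)/def2-SVP, comes to 16.0 kcal/mol at B3LYP-D3(BJ)/def2-SVP, 15.8 kcal/mol at B3LYP-D3(BJ)/6-31G(d), 12.9 kcal/mol at PBE0-D3(BJ)/def2-SVP, 16.1 kcal/mol at PBE0-D3(BJ)/def2-TZVP and 23.0 kcal/mol at ωB97X-D/def2-TZVP.

What energy lies between the two sides of the step? The reaction energies take the same order of levels. The series opens with a reaction energy in electronic energy between the separate, relaxed molecules of the two sides at B3LYP-D3(BJ)/def2-SVP in the gas phase that comes to -23.1 kcal/mol. Next stands a reaction energy in electronic energy between the separate, relaxed molecules of the two sides at B3LYP-D3(BJ)/6-31G(d)//B3LYP-D3(BJ)/def2-SVP in the gas phase that comes to -23.7 kcal/mol. Then comes a reaction energy in electronic energy between the separate, relaxed molecules of the two sides at PBE0-D3(BJ)/def2-SVP//B3LYP-D3(BJ)/def2-SVP in the gas phase that comes to -33.6 kcal/mol. The fourth entry is a reaction energy in electronic energy between the separate, relaxed molecules of the two sides at PBE0-D3(BJ)/def2-TZVP//B3LYP-D3(BJ)/def2-SVP in the gas phase that comes to -28.5 kcal/mol. The series closes with a reaction energy in electronic energy between the separate, relaxed molecules of the two sides at ωB97X-D/def2-TZVP//B3LYP-D3(BJ)/def2-SVP in the gas phase that comes to -25.6 kcal/mol.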